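I start with the drawing, since everything has to come out of it: `N#CC[C@@H:9]1[CH:5]=[CH:1][CH2:4][O:6][S@:7]1=O>>N#CC/[CH:9]=[CH:5]\[CH:1]=[CH2:4].O=[S:7]=[O:6]`. As drawn, from left to right, this step is a retro-hetero-Diels-Alder loss of sulfur dioxide from a sultine to a diene.

The forecaster thought that the carbon-sulfur bond would be long and weak in this ring. Before I go on with that thought, I read the atoms for myself. The ring has six atoms: C9, C5, C1, C4, O6 and S7. C9 carries the cyanomethyl group. S7 carries a second oxygen outside the ring. C5 and C1 share the one double bond of the ring. C4 is a methylene end, joined to O6.

Now the changes as drawn. C9-S7 breaks. C4-O6 breaks. C5-C1 drops to a single bond. C9-C5 rises to a double bond, and so does C1-C4. O6-S7 rises to a double bond. The fragments are the diene `C=C/C=C\CC#N` and sulfur dioxide `O=S=O`. I am sure of that bookkeeping, so I return to the forecast.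

It reasoned that sulfur could carry developing negative charge or lone-pair density with ease. The forecaster expected C9-S7 to have gone far in its cleavage at the transition state. The other bond came next in that line of thought. The forecaster judged C4-O6 to be shorter and stronger. It thought that oxygen would hold its bond more tightly. That bond should be stretched less at the transition state.

Then the energy side of the forecast. The forecaster expected the cyanomethyl group to lower the barrier slightly and to leave the picture unchanged. The forecaster reasoned that the product side would gain the strong double bonds of free sulfur dioxide and a conjugated diene. That gain should offset the cost of breaking two sigma bonds. The forecaster inferred a barrier from this balance and put a figure on it. Last came the overall look. The forecaster pictured a transition state roughly midway between ring and fragments. It concluded that the look would be central.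

Now the calculation, one item at a time. I take the carbon-sulfur bond. The path opens with C9-S7 at 1.88 Å at the reactant end of the path. The path then reaches C9-S7 at 2.35 Å at the transition state. The forecast of 2.50 Å for C9-S7 was 0.15 Å too long, which counts as a hit.

I move to the carbon-oxygen bond. Its start is C4-O6 at 1.43 Å at the reactant end of the path. The path then reaches C4-O6 at 1.94 Å at the transition state. The forecast of 2.05 Å for C4-O6 was 0.11 Å too long, which counts as a hit.

Lengths are one scale. Bond orders are another, and I want both. The charges are IAO charges and the bond orders are of Wiberg's kind, in the IAO basis, at B3LYP-D3(BJ)/def2-SVP. The breaking pair stands at a C9-S7 bond order of 0.37 at the transition state and a C4-O6 bond order of 0.43. The carbon frame comes next, with a C9-C5 bond order of 1.35 and a C1-C4 bond order of 1.38. Between those two sits a C5-C1 bond order of 1.48. The sulfur end of the fragment shows an O6-S7 bond order of 1.09.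

How far have the breaking bonds come? C9-S7 has covered 56% of the way to its product bond order. C4-O6 has covered 55% of the way to its product bond order. The two breaking bonds have made 55% of their change in bond order on average. The pair comes out with a synchronicity of 0.99 at the transition state. The blind forecast that the transition state would be central holds: the saddle point is central. The path runs in one stage.

That leaves the energy, and I need its convention stated. What follows is electronic energy at ωB97M-V/def2-TZVP on geometries from B3LYP-D3(BJ)/def2-SVP in the gas phase wherever nothing else is named, with each barrier counted from the reactant at its lowest located minimum. The transition state computed for this step is the endo one. I look at the two ends of the step. Between them the calculation gives a reaction energy in electronic energy between the separate, relaxed molecules of the two sides at ωB97M-V/def2-TZVP//B3LYP-D3(BJ)/def2-SVP in the gas phase that comes to 9.0 kcal/mol. Now the climb itself. The step carries a barrier in electronic energy above the reactant at its lowest located minimum at ωB97M-V/def2-TZVP//B3LYP-D3(BJ)/def2-SVP in the gas phase that comes to 31.1 kcal/mol. The blind forecast of 19.0 kcal/mol for the barrier in electronic energy above the reactant at its lowest located minimum at ωB97M-V/def2-TZVP//B3LYP-D3(BJ)/def2-SVP in the gas phase was 12.1 kcal/mol too low.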